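The starting material `C/[N:5]=[C:4](\C1CC1)[O:3][C:1](C)=O` has three groups to tick off. A methyl group sits on N5. A cyclopropyl group sits on C4, and C4 is joined to N5 by a double bond. An acetyl group sits on O3, with C1 as its carbonyl carbon, and O3 links that acetyl to C4. Read along the backbone and the atoms run C1, O3, C4, N5: a chain of three bonds with the acetyl carbon at one end and the nitrogen at the other.

Now the right-hand side, `C[N:5]([C:4](C1CC1)=[O:3])[C:1](C)=O`. The methyl group is still on N5 and the cyclopropyl group is still on C4. C4 now carries a double bond to O3, which makes it a carbonyl carbon. N5 holds three carbon groups: the methyl, the acetyl through C1, and the cyclopropyl-bearing carbonyl through C4. Both sides count the same atoms, so nothing enters and nothing leaves. The two structures are isomers. The acetyl group is what has travelled, from O3 to N5.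

That is enough to write down the bond changes with a pencil. N5-C1 forms. O3-C1 breaks. C4-O3 rises to a double bond. C4-N5 drops to a single bond. One bond forms, one breaks, and the other two trade their order. The methyl on N5, the cyclopropyl group on C4, and the methyl and carbonyl oxygen of the acetyl group are spectators as drawn: each keeps its attachment from left to right. The question that remains is how high the saddle point between these two structures stands.

Energies are electronic, at B3LYP-D3(BJ)/def2-SVP; the barrier is counted from the minimum at the reactant end of the path; each number in a solvent rests on single points at the gas-phase geometries and is set against the gas phase; 0.5 kcal/mol or less counts as about the same. The calculation gives this acetyl transfer a barrier of 15.9 kcal/mol in the gas phase. In the conductor-like model acetonitrile lowers the barrier by 0.9 kcal/mol and toluene lowers it by 0.4 kcal/mol: the second counts as about the same as in the gas phase. In SMD acetonitrile lowers the barrier by 1.1 kcal/mol and toluene lowers it by 1.1 kcal/mol. The two continuum models part most for toluene: SMD gives a barrier 0.7 kcal/mol lower than the conductor-like model. The charges are IAO charges. The labelled atoms are C1, the acetyl carbonyl carbon; O3, the oxygen between C1 and C4 in the starting material; C4, the carbon bearing the cyclopropyl group; and N5, the nitrogen bearing the methyl group; at them N5-C1 forms, O3-C1 breaks, C4-O3 rises to a double bond and C4-N5 drops to a single bond. At the transition state the labelled atoms bear about as much charge, signs aside, as at the reactant end of the path. Take 100 steps computed alike whose labelled atoms bear about as much charge, signs aside, at the transition state: acetonitrile in the conductor-like model lowers the barrier in 51 of them, leaves it about the same in 33 and raises it in 16; this step is among the 51 with the lower barrier; in SMD acetonitrile lowers this step's barrier.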